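First thought the forecaster had on seeing `[H]/N=[C:3]([C:6](=O)O)/[C:8](C)=[CH:4]\C` next to `C[CH:4]([C:6](=O)O)[C:8](C)=[C:3]=N`: the forecaster pictured a shift of the carboxyl group from one end of a three-carbon unit to the other end. It reasoned that both bond events involve the same migrating carbon, so a single transition state should do the job, with that carbon bridging the three carbons in a four-membered arrangement.

What I can read off the drawings myself. C6 is the carboxyl carbon. In the reactant it is bonded to C3, the imine carbon. C3 is bonded to C8, which bears a methyl group, and C8 is double-bonded to C4. In the product C6 is bonded to C4. So C6-C3 breaks and C6-C4 forms. C3-C8 rises to a double bond, and C8-C4 drops to a single bond. The four reacting atoms C6, C3, C8 and C4 make up the ring at the saddle point.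

Back to the forecast, now on the barrier. The forecaster argued that a thermal shift of this kind, with the migrating carbon keeping its own geometry, would have no easy way to keep the orbitals in phase across the bridge. It reasoned that the carbonyl of the carboxyl group could take up some of the electron density building at the migrating carbon, and that the imine nitrogen could carry some negative character on the other side. The forecaster judged that neither effect would make the step easy, so its barrier guess should lie above what ordinary pericyclic steps need.

On geometry, the forecaster reasoned that the symmetry of such a shift should keep the two partial bonds to the migrating carbon close in length. It guessed the forming bond would be the slightly longer of the two. On position, the forecaster guessed a central transition state.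

Now the calculation, geometry before energies. The saddle point shows 2.15 Å for C6-C4 and 2.00 Å for C6-C3 at the transition state. A note to myself on definitions: by bond order is meant the Wiberg bond order in the IAO basis, by charge the IAO charge, at B3LYP-D3(BJ)/def2-SVP on the data set's geometries. For the two bonds to the carboxyl carbon the calculation gives a C6-C4 bond order of 0.37 at the transition state and a C6-C3 bond order of 0.43. The carbon backbone of the ring shows a C3-C8 bond order of 1.45 and a C8-C4 bond order of 1.28. On how far the changes have come: the two forming and breaking bonds have made 47% of their change in bond order on average. The calculation also gives a synchronicity of 0.84 at the transition state.

Convention for the energies: barriers are counted from the reactant as the data set optimised it on its own; unless something else is named they are given in electronic energy, in the gas phase, at B3LYP-D3/TZVP. Bond orders and charges are ours, at B3LYP-D3(BJ)/def2-SVP on the geometries of the RGD1 data set; the energies are that set's own, at B3LYP-D3/TZVP; the set assigned the saddle point to this reaction with a trained classifier, and it reports no path followed from it at a DFT level. For the forward step the calculation gives a barrier in electronic energy at B3LYP-D3/TZVP in the gas phase (above the reactant as the data set optimised it on its own) that comes to 77.2 kcal/mol. Between the two sides it gives a 2.7 kcal/mol reaction energy in electronic energy at B3LYP-D3/TZVP in the gas phase (between the molecules of the two sides, each as the data set optimised it on its own). For the way back it gives a 74.5 kcal/mol reverse barrier in electronic energy at B3LYP-D3/TZVP in the gas phase (above the product as the data set optimised it on its own).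

Verdicts, item by item. On the forming bond: the blind forecast of 2.22 Å for C6-C4 at the transition state is 0.07 Å longer than the calculated value and counts as a hit. On the breaking bond: the forecast of 2.12 Å for C6-C3 is 0.12 Å longer than the calculated value and counts as a hit. On the position of the saddle point: the blind forecast that the transition state would be central holds: the saddle point is central. On the barrier: the blind forecast of 48.0 kcal/mol for the barrier in electronic energy at B3LYP-D3/TZVP in the gas phase (above the reactant as the data set optimised it on its own) lies 29.2 kcal/mol under the calculated value.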